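Which bonds have to be made and broken to get from left to right in `[CH:3]#[N+:2][NH-:5].C[C:6](C)=[CH:9]C#N>>C[C:6]1(C)[NH:5][N:2]=[CH:3][C@H:9]1C#N`?

The two to be made are C3-C9 and N5-C6, and every bond of the left side stays present on the right, some of them at a new order. The step drawn here, read from left to right, is a 1,3-dipolar cycloaddition of a nitrile imine to an alkene.

Take the two molecules one at a time. The nitrile imine is a chain of C3, N2 and N5. C3 carries one hydrogen and is joined to N2 by a triple bond. N2 bears the formal positive charge. N5 carries one hydrogen and the formal negative charge. The alkene has its double bond between C6 and C9. C6 carries two methyl groups, while C9 carries one hydrogen and the cyano group.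

Now put the two molecules side by side and follow each end of the chain. At the carbon end, C3 forms its new bond to C9, the alkene carbon with the cyano group. At the nitrogen end, N5 forms its new bond to C6, the alkene carbon with the two methyl groups. In the same step, C3-N2 drops to a double bond and C9-C6 drops to a single bond. At the saddle point, the reacting atoms C3, N2, N5, C6 and C9 form a ring of five atoms.

The product holds a new five-membered ring, closed by C3-C9 and N5-C6, and it carries neither formal charge. C9 is now a stereocentre, drawn with one defined configuration.

In this class two molecules meet at the saddle point; level, geometries and harmonic frequencies: B3LYP-D3(BJ)/def2-SVP, gas phase; both barriers count from the separated molecules.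

Zero-point energy is what a molecule's vibrations keep at absolute zero; a barrier takes in its change from starting point to saddle point.

This reaction's barrier: 5.4 kcal/mol in electronic energy, 6.8 kcal/mol with zero-point energy; the correction is +1.4 kcal/mol.

176 reactions counted for the class: a median correction of +1.4 kcal/mol, four in five between +0.8 kcal/mol and +1.6 kcal/mol.

Among these reactions a correction of +1.4 kcal/mol brought the electronic barrier to the one with zero-point energy, within a margin of 0.6 kcal/mol, in at least four cases in five.

Here: 6.8 kcal/mol by the sum, 6.8 kcal/mol by the calculation: 0.0 kcal/mol apart, inside the margin.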